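What did the forecaster think on seeing the structures? The forecaster pictured a hydrogen shift joined to the closing of a three-membered ring. It reasoned that nothing polar would push such a step. The forecaster pictured a transition state like an opened three-carbon chain with unpaired electrons at its ends, and it thought that the moving hydrogen would bridge two carbons there.

What do the drawn structures themselves say? The reactant is `C[CH:5](N)[C:4](OO)=[CH2:9]` and the product is `C[C@:5]1(N)[CH2:9][C@H:4]1OO`. In the reactant, C5 carries a methyl group, an amino group and H5, and its neighbour C4 carries the hydroperoxy group and a double bond to C9. In the product, the former H5 sits on C4, and C4, C5 and C9 make up a ring of three carbons. So C5-H5 breaks, C4-H5 forms, C5-C9 forms, and C4-C9 drops to a single bond. The reacting atoms H5, C4, C5 and C9 form a ring of four atoms at the transition state.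

How high did the forecaster expect the barrier to be? The forecaster reasoned that the amino group on C5 would steady radical character at that carbon. It thought that the hydroperoxy group would add only a mild inductive pull and that the methyl group would help slightly. These groups were expected to trim the cost somewhat. The forecaster argued that the main expense would remain: a strong bond from carbon to hydrogen would have to be given up, the double bond sacrificed and a tight ring built.

Where did the forecaster expect the transition state to lie? The forecaster judged that the product would lie above the reactant in energy, and it concluded that the transition state should be late. H5 was expected to stand closer to C4 than to C5, at the distance of a stretched covalent bond. The forecaster thought that the closing of the ring would come after the hydrogen transfer, so that the separation of C5 and C9 should still be long.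

The energies are electronic energies at B3LYP-D3/TZVP in the gas phase, each side as the set optimised it: the energies and the saddle point come from the RGD1 data set, which assigned the saddle point to this reaction with a trained classifier and reports no path followed from it at a DFT level. Ours are the bond orders (Wiberg, IAO basis) and the IAO charges, at B3LYP-D3(BJ)/def2-SVP on the set's geometries.

What does the saddle point look like? The calculation gives lengths of 1.27 Å for C4-H5 and 2.53 Å for C5-C9 and 1.58 Å for C5-H5 at the transition state. In bond orders it gives a bond order of 0.52 for C4-H5, a bond order of 0.17 for C5-C9 and a bond order of 0.28 for C5-H5. For the former double bond it gives a bond order of 1.40 for C4-C9.

How far has each bond come? On the two bonds to hydrogen: C5-H5 has made 70% of its change in bond order, and C4-H5 has made 56% of its change in bond order. On the ring bond: C5-C9 has made 25% of its change in bond order. On the average: the three forming and breaking bonds have made 51% of their change in bond order on average. The calculation also gives a synchronicity of 0.75 at the transition state.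

Where does the charge sit? The calculation puts a charge of -0.58 e on C9 at the transition state and a charge of 0.18 e on C5.

How high is the climb? The calculation gives a barrier above the reactant that comes to 60.4 kcal/mol. Between the two sides it gives a reaction energy of 9.9 kcal/mol. For the way back it gives a 50.6 kcal/mol reverse barrier above the product.

What became of each item? On the barrier: the blind forecast of 74.0 kcal/mol for the barrier was 13.6 kcal/mol too high. On the bond to hydrogen that forms: the blind forecast of 1.35 Å for C4-H5 at the transition state was 0.08 Å too long, which counts as a hit. On the ring bond: the forecast of 2.30 Å for C5-C9 was 0.23 Å too short. On the position of the saddle point: the blind forecast that the transition state would be late does not hold: the transition state is central.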